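Look first at what sits on the ring: `CC(C)C[n:1]1[n:8][c:9](-c2ccccc2)[o:7][c:5]1=O>>CC(C)C[N-:1][N+:8]#[C:9]c1ccccc1.O=[C:5]=[O:7]`. On the left is a five-membered ring of N1, N8, C9, O7 and C5. N1 carries an isobutyl group and C9 carries a phenyl group. C5 carries a carbonyl oxygen and sits between N1 and O7, and N8 links N1 to C9. On the right, C5 has left with O7 and the carbonyl oxygen as a small molecule of its own. N1, N8 and C9 stay in a row, with the isobutyl group at the N1 end and the phenyl group at the C9 end. The drawing puts a formal negative charge on N1 and a formal positive charge on N8. It shows two bonds breaking, C9-O7 and N1-C5.

The step drawn here, read from left to right, is a loss of carbon dioxide from a 1,3,4-oxadiazol-2(3H)-one to a nitrile imine.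

From these structures one would expect a contest between the two products. The forecaster reasoned that carbon dioxide would pull the reaction forward as a very stable small molecule. It reasoned that the nitrile imine would pull the other way as a reactive, high-energy partner. The phenyl group on C9 should help a little by conjugating with the new triple bond. The isobutyl group on N1 was thought to count for little. The forecaster concluded that the two lost sigma bonds would be only partly repaid by new pi bonding, so the step should be uphill in electronic energy. The forecaster argued that breaking two bonds in one concerted but asynchronous event would put the barrier above the reaction energy.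

Unless something else is named, an energy here is an electronic energy at ωB97M-V/def2-TZVP on geometries from B3LYP-D3(BJ)/def2-SVP in the gas phase, and a barrier is counted from the minimum at the reactant end of the path.

For the loss of carbon dioxide, the calculation finds a barrier in electronic energy above the minimum at the reactant end of the path at ωB97M-V/def2-TZVP//B3LYP-D3(BJ)/def2-SVP in the gas phase that comes to 60.1 kcal/mol. On the height of the climb, the blind forecast of 38.0 kcal/mol for the barrier in electronic energy above the minimum at the reactant end of the path at ωB97M-V/def2-TZVP//B3LYP-D3(BJ)/def2-SVP in the gas phase lies 22.1 kcal/mol under the calculated value.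

The same saddle point can be priced with other methods. Across them, the barrier in electronic energy above the minimum at the reactant end of the path in the gas phase, always with the saddle point and the minima on both sides as optimised at B3LYP-D3(BJ)/def2-SVP, comes to 54.0 kcal/mol at B3LYP-D3(BJ)/def2-SVP, 54.6 kcal/mol at B3LYP-D3(BJ)/6-31G(d), 58.5 kcal/mol at M06-2X/def2-TZVP, 57.7 kcal/mol at ωB97X-D/6-311+G(d,p) and 60.1 kcal/mol at ωB97M-V/def2-TZVP. Each method can also be set against the one that supplied the geometries. Going from B3LYP-D3(BJ)/def2-SVP to B3LYP-D3(BJ)/6-31G(d)//B3LYP-D3(BJ)/def2-SVP, in electronic energy in the gas phase, moves the barrier, counted from the minimum at the reactant end of the path, by 0.6 kcal/mol, which counts as about the same. Going from B3LYP-D3(BJ)/def2-SVP to M06-2X/def2-TZVP//B3LYP-D3(BJ)/def2-SVP, in electronic energy in the gas phase, raises the barrier, counted from the minimum at the reactant end of the path, by 4.5 kcal/mol. Likewise, going from B3LYP-D3(BJ)/def2-SVP to ωB97X-D/6-311+G(d,p)//B3LYP-D3(BJ)/def2-SVP, in electronic energy in the gas phase, raises the barrier, counted from the minimum at the reactant end of the path, by 3.7 kcal/mol.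

That leaves the product end of the path, with the nitrile imine and carbon dioxide apart.

The step carries a 49.1 kcal/mol reaction energy in electronic energy between the minima at the two ends of the path at ωB97M-V/def2-TZVP//B3LYP-D3(BJ)/def2-SVP in the gas phase. The calculation also holds a 42.6 kcal/mol reaction energy in electronic energy between the minima at the two ends of the path at B3LYP-D3(BJ)/def2-SVP in the gas phase. The blind forecast of 22.0 kcal/mol for the reaction energy in electronic energy between the minima at the two ends of the path at ωB97M-V/def2-TZVP//B3LYP-D3(BJ)/def2-SVP in the gas phase lies 27.1 kcal/mol under the calculated value.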